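`CC(C)/[N:1]=[C:9](\C)[N-:5][N+:7]#[C:8]c1ccccc1Cl`

Notes for later, one reacting chain. N1 carries an isopropyl group and a double bond to C9. C9 carries a methyl group and is single-bonded to N5. N5 bears the formal negative charge and is single-bonded to N7, which bears the formal positive charge. N7 is triply bonded to C8, and C8 carries an ortho-chlorophenyl group. So the open chain runs N1, C9, N5, N7, C8, with a substituent on each end atom and on C9, and none on N5 or N7. The step as drawn:

`CC(C)/[N:1]=[C:9](\C)[N-:5][N+:7]#[C:8]c1ccccc1Cl>>CC(C)[n:1]1[c:9](C)[n:5][n:7][c:8]1-c1ccccc1Cl`

The step drawn here, read from left to right, is a ring closure of an N-imidoyl nitrile imine to a 4H-1,2,4-triazole.

Now the two sides against each other. The product has a five-membered ring. Its members are N1, C9, N5, N7 and C8, and the two ends of the chain are joined, so C8-N1 is the bond that forms. Both formal charges are gone on the right. The isopropyl group stays on N1, the methyl group on C9 and the chlorophenyl group on C8.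

Bond orders are Wiberg bond orders in the IAO basis and charges are IAO charges. In the ring as drawn, C9-N1 drops to a single bond and N5-C9 gains double-bond character. C8-N7, the triple bond of the left side, drops to a double bond, and it is one to watch too.

Now the energies and the path. The level is B3LYP-D3(BJ)/def2-SVP in the gas phase, the energies are given in electronic energy and a barrier is counted from the minimum at the reactant end of the path, unless something else is named. The path has a single stage.

Where does the transition state lie? The transition state lies at 18% of the stretch of the path in which the bonds change. In the calculation, the bond to look at is C8-N1, and at 18% of the stretch of the path in which the bonds change, the electronic energy at B3LYP-D3(BJ)/def2-SVP in the gas phase is 5.0 kcal/mol above the minimum at the reactant end of the path, with C8-N1 at 2.45 Å (bond order 0.19).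

How high is the climb from the reactant end? The calculation gives a 5.0 kcal/mol barrier at B3LYP-D3(BJ)/def2-SVP in the gas phase, in electronic energy, above the minimum at the reactant end of the path. Right beside it stands a 4.1 kcal/mol barrier at ωB97M-V/def2-TZVP//B3LYP-D3(BJ)/def2-SVP in the gas phase, in electronic energy, above the minimum at the reactant end of the path.

How far has the bond change come at the transition state? Judged by how far the bond change has come at the transition state, 13% (under 40% early, over 60% late), the transition state is early; the per cent of the stretch says where it lies on the way, which is another measure.

Next, C8-N1 again: on the computed path, at 50% of the stretch of the path in which the bonds change, the electronic energy at B3LYP-D3(BJ)/def2-SVP in the gas phase is 0.0 kcal/mol above the minimum at the reactant end of the path, with C8-N1 at 2.05 Å (bond order 0.56).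

Past that point, the path goes on beyond the point at 50% of that stretch: the energy there is still 52.2 kcal/mol above the minimum at the product end of the path. The calculation finds a reaction energy of -52.2 kcal/mol at B3LYP-D3(BJ)/def2-SVP in the gas phase, in electronic energy, between the minima at the two ends of the path. With the geometries unchanged, a better level, ωB97M-V/def2-TZVP, gives this step a reaction energy of -61.4 kcal/mol.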